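The reactant `C/[C:9](C(=O)[N:8]=[O:3])=[CH:7]/O` is an open chain. C7 is the outer carbon of a carbon-carbon double bond and bears a hydroxyl group and one hydrogen. Its partner in that double bond, C9, bears a methyl group and the carbonyl carbon. The carbonyl carbon in turn is bonded to N8, and N8 is doubly bonded to O3, so an acyl nitroso group sits next to the enol unit. In the product `C[C:9]1=C([O-])[N+:8](=[O:3])[C@@H:7]1O` these atoms belong to a ring: C7, C9, the carbonyl carbon and N8 make up a four-membered ring as drawn. N8 carries a formal positive charge there and keeps its double bond to O3, while the former carbonyl oxygen carries a formal negative charge. The one bond that forms is C7-N8, and nothing breaks. C9-C7 drops to a single bond, as does the carbon-oxygen bond of the carbonyl group, and a new double bond is drawn from C9 to the former carbonyl carbon.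

From the structures alone the forecaster expected an attack of the enol carbon on the nitroso nitrogen within the same molecule. The forecaster reasoned that the hydroxyl group feeds electron density toward C7 and that the neighbouring carbonyl group makes N8 ready to accept it, but this mistakes C7 for the nucleophile: the hydroxyl group in fact enriches C9, and C7 is the electrophilic end of the double bond. The forecaster pictured the electrons of the carbon-carbon double bond being passed on through C9 to the carbonyl oxygen. Two costs were expected: the small ring should force its angles under their usual values, and the separated charges would have no surrounding medium to steady them. The forecaster concluded that the product should lie high and that the saddle point would therefore look like the closed ring. The forecaster argued that one bond forming along with its electron shift should leave no room for an intermediate.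

Following the path needs two conventions. First, bond orders are Wiberg bond orders in the IAO basis. Second, energies are given in electronic energy at B3LYP-D3(BJ)/def2-SVP in the gas phase, unless something else is named, and a barrier is counted from the minimum at the reactant end of the path. The quantity to watch on the reactant side is the gap between C7 and N8: at 24% of the stretch of the path in which the bonds change the electronic energy at B3LYP-D3(BJ)/def2-SVP in the gas phase is 25.1 kcal/mol above the minimum at the reactant end of the path, with C7-N8 at 2.36 Å (bond order 0.13). Where does the top of the path lie? By the calculation, the transition state comes at 50% of the stretch of the path in which the bonds change. The climb to that point is a barrier in electronic energy above the minimum at the reactant end of the path at B3LYP-D3(BJ)/def2-SVP in the gas phase that comes to 30.0 kcal/mol. Single-point refinement on the same geometries yields a barrier in electronic energy above the minimum at the reactant end of the path at ωB97M-V/def2-TZVP//B3LYP-D3(BJ)/def2-SVP in the gas phase that comes to 33.1 kcal/mol. As for the height, the blind forecast of 32.0 kcal/mol for the barrier in electronic energy above the minimum at the reactant end of the path at B3LYP-D3(BJ)/def2-SVP in the gas phase lies 2.0 kcal/mol over the calculated value and counts as a hit. The new bond itself can be timed against the saddle point: C7-N8 reaches half of its change at 57% of the stretch of the path in which the bonds change. On the question of position, the blind forecast that the transition state would be late does not hold: judged by how far the bond changes have come, the transition state is central. Beyond the top, the thing to look at is the closed ring and the energy at which it ends: at 100% of the stretch of the path in which the bonds change the electronic energy at B3LYP-D3(BJ)/def2-SVP in the gas phase is 19.3 kcal/mol above the minimum at the reactant end of the path, with C7-N8 at 1.58 Å (bond order 0.79). The blind forecast that the path would run in one stage holds: the path has a single stage.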